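As drawn, the diene `[CH2:1]=[CH:3][C:2](=[CH2:9])CC` carries an ethyl group on the inner carbon C2, while its two ends, C1 and C9, are unsubstituted methylene carbons. The partner `N#C/[CH:4]=[CH:5]/C#N` is an alkene, C4 and C5, with one cyano group on each carbon, the two placed trans. In the step, C1-C4 forms and C9-C5 forms. C3-C2 rises to a double bond, and C1-C3, C2-C9 and C4-C5 each drop to a single bond. The product `CCC1=CC[C@@H](C#N)[C@H](C#N)C1` is a six-membered ring that keeps the two cyano groups on neighbouring carbons.

The forecaster reasoned that the ethyl group would act as a weak donor on the diene and that the two cyano groups would pull the empty frontier orbital of the alkene down. It reasoned that this pairing should make the climb easier than for the unsubstituted parent pair. The ethyl group was expected to add no real cost, since the forecaster thought of it as remote from the diene ends. For the reaction energy the forecaster argued that trading two pi bonds for two sigma bonds should release a good deal of energy, and that the cyano groups would change this balance hardly at all.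

A convention is needed at this point: the level is ωB97M-V/def2-TZVP//B3LYP-D3(BJ)/def2-SVP in the gas phase and the energies are given in electronic energy, unless something else is named; a barrier is counted from the separated molecules. For this saddle point, whose reacting atoms form a ring of six, the calculation gives a barrier in electronic energy above the separated molecules at ωB97M-V/def2-TZVP//B3LYP-D3(BJ)/def2-SVP in the gas phase that comes to 14.9 kcal/mol. On the height of the climb, the blind forecast of 15.0 kcal/mol for the barrier in electronic energy above the separated molecules at ωB97M-V/def2-TZVP//B3LYP-D3(BJ)/def2-SVP in the gas phase lies 0.1 kcal/mol over the calculated value and counts as a hit. The two sides of the equation are separated by a reaction energy of -50.6 kcal/mol in electronic energy between the separate, relaxed molecules of the two sides at ωB97M-V/def2-TZVP//B3LYP-D3(BJ)/def2-SVP in the gas phase. The blind forecast of -40.0 kcal/mol for the reaction energy in electronic energy between the separate, relaxed molecules of the two sides at ωB97M-V/def2-TZVP//B3LYP-D3(BJ)/def2-SVP in the gas phase lies 10.6 kcal/mol over the calculated value.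

The same saddle point can be quoted in other kinds of energy. Zero-point energy is the vibrational energy that a molecule retains even in its lowest state. Including it leads to a barrier in electronic energy with zero-point energy above the separated molecules at ωB97M-V/def2-TZVP//B3LYP-D3(BJ)/def2-SVP in the gas phase that comes to 16.6 kcal/mol. The enthalpy version is a barrier in enthalpy above the separated molecules at ωB97M-V/def2-TZVP//B3LYP-D3(BJ)/def2-SVP in the gas phase that comes to 15.8 kcal/mol. Next in the series stands a barrier in free energy (harmonic, 1 atm) above the separated molecules at ωB97M-V/def2-TZVP//B3LYP-D3(BJ)/def2-SVP in the gas phase that comes to 29.0 kcal/mol. With the other treatment of the low modes one finds a barrier in free energy (low modes after Grimme, 1 atm) above the separated molecules at ωB97M-V/def2-TZVP//B3LYP-D3(BJ)/def2-SVP in the gas phase that comes to 29.8 kcal/mol. Changing the standard state as well yields a barrier in free energy (low modes after Grimme, 1 M) above the separated molecules at ωB97M-V/def2-TZVP//B3LYP-D3(BJ)/def2-SVP in the gas phase that comes to 27.9 kcal/mol.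

What remains is the starting point of the count. The two partners form a complex ahead of the saddle point, and from that zero the computed figure is a barrier in electronic energy above the complex of the two partners at ωB97M-V/def2-TZVP//B3LYP-D3(BJ)/def2-SVP in the gas phase that comes to 17.5 kcal/mol. In free energy the same zero gives a barrier in free energy (low modes after Grimme, 1 atm) above the complex of the two partners at ωB97M-V/def2-TZVP//B3LYP-D3(BJ)/def2-SVP in the gas phase that comes to 20.3 kcal/mol.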